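`C[C:5](C)=[C:2]=O.CC(C(C)C)=[C:3]=[O:1]`

I start with what is drawn. C5 carries two methyl groups and a double bond to C2. C2 carries its own oxygen. In the other molecule, C3 sits between O1 and a carbon that bears a methyl group and an isopropyl group. C3 has a double bond to each of these neighbours.

The reaction as drawn is `C[C:5](C)=[C:2]=O.CC(C(C)C)=[C:3]=[O:1]>>C/C(C(C)C)=[C:3]1\[C:5](C)(C)[C:2](=O)[O:1]1`.

As drawn, from left to right, this step is a [2+2] cycloaddition of two ketenes to a 4-alkylidene beta-lactone (the diketene type).

Now I read the product. It holds a four-membered ring. Its ring atoms are C3, C5, C2 and O1. Two bonds form: C5-C3 and C2-O1. C5-C2 drops to a single bond. C3-O1 drops to a single bond. C2 keeps its carbonyl oxygen outside the ring. C3 keeps its double bond to the carbon with the methyl and isopropyl groups, and that bond also lies outside the ring. That settles the bookkeeping.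

Before I touch a number, I take the forecast made from the structures alone. The forecaster reasoned that the two methyl groups would make C5 a good nucleophile. It reasoned that C3 would be the electrophilic site with O1 beside it. It expected C5 to reach toward C3 for that reason. The forecaster expected O1 to carry the charge once that bond stood. It reasoned that O1 would then swing onto C2. The carbon-carbon bond should therefore lead and the carbon-oxygen bond should complete the ring afterward. The forecaster concluded that the path would run in two stages through its single transition state. It judged that the transition state would be central. It reasoned that C5-C3 would be shortened by then while C2-O1 would still be long. For the barrier, it thought that the substituents on both ketenes would add to the cost. The two ketenes should have to twist out of their geometries as well. It thought that a good nucleophile at C5 would work against those costs. It guessed a figure for the barrier from that balance.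

Now I turn to the calculation. Barriers are counted from the complex of the two partners; unless something else is named they are given in electronic energy, in the gas phase, at B3LYP-D3(BJ)/def2-SVP. Bond orders are Wiberg bond orders in the IAO basis.

What I watch are the two distances, C5-C3 and C2-O1, with their bond orders. At 25% of the stretch of the path in which the bonds change the electronic energy at B3LYP-D3(BJ)/def2-SVP in the gas phase is 25.3 kcal/mol above the complex of the two partners, with C5-C3 at 2.02 Å (bond order 0.34), C2-O1 at 2.56 Å (0.06).

Next I go to the top of the climb. How high is it? The calculation gives a 27.9 kcal/mol barrier in electronic energy above the complex of the two partners at B3LYP-D3(BJ)/def2-SVP in the gas phase. Beside it stands a 27.6 kcal/mol barrier in electronic energy above the complex of the two partners at ωB97M-V/def2-TZVP//B3LYP-D3(BJ)/def2-SVP in the gas phase. The blind forecast of 28.0 kcal/mol for the barrier in electronic energy above the complex of the two partners at B3LYP-D3(BJ)/def2-SVP in the gas phase was 0.1 kcal/mol too high, which counts as a hit.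

Where does that summit sit? The transition state lies at 36% of the stretch of the path in which the bonds change. I read the same two bonds at that point. At 36% of the stretch of the path in which the bonds change the electronic energy at B3LYP-D3(BJ)/def2-SVP in the gas phase is 27.9 kcal/mol above the complex of the two partners, with C5-C3 at 1.77 Å (bond order 0.59), C2-O1 at 2.44 Å (0.11). The blind forecast that the transition state would be central does not hold: judged by how far the bond changes have come, the transition state is early.

Do the two new bonds change together or one after the other? I check how each one progresses along the stretch. C5-C3 reaches half of its change at 32% of the stretch of the path in which the bonds change. C2-O1 reaches half of its change at 65% of that stretch. At the transition state, C2-O1 is less advanced than C5-C3. The blind forecast that C5-C3 would change before C2-O1 along the path holds: along the path C5-C3 changes before C2-O1. On the shape of the path, the forecast that the path would run in two stages does not hold: the path runs in one stage.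

I move to the close of the stretch and read the same two bonds again. At 100% of the stretch of the path in which the bonds change the electronic energy at B3LYP-D3(BJ)/def2-SVP in the gas phase is 4.2 kcal/mol below the complex of the two partners, with C5-C3 at 1.52 Å (bond order 0.94), C2-O1 at 1.42 Å (0.93). At 100% of that stretch the path is not yet at its end: the energy there lies 24.5 kcal/mol above the minimum at the product end of the path. The whole step has a -28.7 kcal/mol reaction energy in electronic energy between the minima at the two ends of the path at B3LYP-D3(BJ)/def2-SVP in the gas phase.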